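Student: Formaldehyde meets this small aminal and an alcohol comes out; which bonds change on the way, in what sequence, and how high is the climb?

Start with what the drawings show. One partner is `[O:2]=[CH2:7]`, a carbonyl group with nothing but hydrogens on C7. The other is `C=N[CH:6]([NH2:9])[CH2:3]C`. Its central carbon C6 bears three groups: an ethyl group attached through the methylene carbon C3, an amino group whose nitrogen is N9 and which holds H9, and the nitrogen of a methylene imine. The products are `[H]/[N:9]=[CH:6]/N=C` and `C[CH2:3][CH2:7][OH:2]`. Comparing the two sides, C7-C3 forms and O2-H9 forms, while C3-C6 breaks and H9-N9 breaks. In the drawings C6-N9 rises to a double bond, and C7-O2 drops to a single bond. The whole ethyl group therefore moves from C6 to the carbonyl carbon and the amino hydrogen moves to the carbonyl oxygen. The reacting atoms H9, N9, C6, C3, C7 and O2 close a ring of six atoms at the transition state.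

What would someone say who had only these drawings? The forecaster judged the cleavage of the plain single bond between C3 and C6 to be the costly part. It reasoned that C6 would take on cationic character as this bond stretches, and that both neighbouring nitrogens could steady it. The forecaster thought that C3 would turn carbanionic and could relieve this only by engaging C7. The hydrogen shift was expected to be easy by comparison, and it was expected to be pulled along once negative charge had begun to gather on O2. The forecaster therefore expected the carbon-carbon cleavage to come before the loss of the hydrogen from nitrogen. It expected a single continuous motion with no intermediate. The saddle point should sit midway, the forecaster argued, since the heavy-atom bonds would be partly made and partly broken there. The forecaster assumed only limited stabilisation for the breaking bond, and its guessed barrier followed from that.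

Now to the calculation, with two conventions stated beforehand. For the energies, the level is B3LYP-D3(BJ)/def2-SVP in the gas phase and the energies are given in electronic energy, unless something else is named; a barrier is counted from the complex of the two partners. For the bonds, the bond orders are of Wiberg's kind, in the IAO basis and the charges are IAO charges.

Look at the four bonds of the ring near the reactant end of the path: 1% into the stretch of the path in which the bonds change, the electronic energy at B3LYP-D3(BJ)/def2-SVP in the gas phase stands at 42.6 kcal/mol above the complex of the two partners; C7-C3 is 2.73 Å long (bond order 0.02), O2-H9 is 1.89 Å long (0.04), C3-C6 is 1.87 Å long (0.82), H9-N9 is 1.02 Å long (0.87).

Where along this stretch does each carbon-carbon bond turn over? C3-C6 reaches half of its change at 39% of the stretch of the path in which the bonds change, and C7-C3 reaches half of its change at 59% of that stretch. For the hydrogen and its two partners, along the path H9-N9 and O2-H9 change together. On the sequence, the blind forecast that C3-C6 would change before H9-N9 along the path holds: along the path H9-N9 lags behind C3-C6.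

Where is the top of the path? In the calculation the transition state lies at 55% of the stretch of the path in which the bonds change. Its character is a separate matter: the blind forecast that the transition state would be central does not hold: judged by how far the bond changes have come, the transition state is early.

The top itself amounts to a 67.0 kcal/mol barrier in electronic energy above the complex of the two partners at B3LYP-D3(BJ)/def2-SVP in the gas phase. A single-point energy on the same geometry yields a 75.2 kcal/mol barrier in electronic energy above the complex of the two partners at ωB97M-V/def2-TZVP//B3LYP-D3(BJ)/def2-SVP in the gas phase. Regarding the height, the blind forecast of 37.0 kcal/mol for the barrier in electronic energy above the complex of the two partners at B3LYP-D3(BJ)/def2-SVP in the gas phase was 30.0 kcal/mol too low.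

Does anything interrupt the motion between the two ends? The blind forecast that the path would run in one stage holds: the path runs in one stage.

What remains is to look at the same four bonds near the product end, with the ethyl group on C7 and H9 on oxygen: 98% into the stretch of the path in which the bonds change, the electronic energy at B3LYP-D3(BJ)/def2-SVP in the gas phase stands at 21.5 kcal/mol above the complex of the two partners; C7-C3 is 1.63 Å long (bond order 0.97), O2-H9 is 0.99 Å long (0.71), C3-C6 is 2.82 Å long (0.01), H9-N9 is 1.60 Å long (0.17).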